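Start with the drawing of the 3,5-difluorophenyl case: `C[C:3](=[CH2:4])[C-:8](c1cc(F)cc(F)c1)[N+:2](C)=[CH2:5]>>C[C:3]1=[C:8](c2cc(F)cc(F)c2)[N:2](C)[CH2:5][CH2:4]1`. The reacting atoms run in a chain, C4, C3, C8, N2, C5, with a methylene at each end. C3 carries a methyl group. N2 carries a methyl group and a formal positive charge. C8 carries a formal negative charge, along with the group this comparison is about. Here that group is a benzene ring joined to C8 through one ring carbon, with a fluorine on each of the two positions meta to C8.

The other member is `[CH2:4]=[C:3](C)[C-:8](C(OC)OC)[N+:2](=[CH2:5])C`. The same position now holds a dimethoxymethyl group: the carbon joined to C8 bears one hydrogen and two methoxy groups. In both members a carbon is what is tied to C8, and the methyl groups on C3 and N2 stay as they were.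

Now the bonds as drawn. C5-C4 forms, and the two methylene ends are tied to each other. N2-C5 drops to a single bond. C3-C4 drops to a single bond. C8-C3 rises to a double bond. The product `CC1=C(c2cc(F)cc(F)c2)N(C)CC1` holds a five-membered ring, and the formal charges of the reactant are gone from it.

Where does the varied group sit relative to all this? It sits on C8, which is neither end of the new bond. C8 is bonded to N2 and to C3, and those two atoms hold C5 and C4. Does a change at that spot reach the barrier at all, and in which direction? Do the two ends of the new bond look any different from one member to the other? Does the end of the step move as well?

Energies come next. Here the level is ωB97M-V/def2-TZVP//B3LYP-D3(BJ)/def2-SVP in the gas phase, energies are told in electronic energy and a barrier is measured from the reactant at its lowest located minimum, save where something else is named. Taking the two groups on C8 in turn, in the calculation going from the dimethoxymethyl member to the 3,5-difluorophenyl member raises the barrier in electronic energy above the reactant at its lowest located minimum at ωB97M-V/def2-TZVP//B3LYP-D3(BJ)/def2-SVP in the gas phase by 3.2 kcal/mol, from 7.1 kcal/mol to 10.3 kcal/mol.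

That leaves the transition states themselves, and the bond to ask about is C5-C4, the one being made. By bond order is meant the Wiberg bond order in the IAO basis, by charge the IAO charge, at B3LYP-D3(BJ)/def2-SVP. For the place of the saddle point along the path, the transition state is early in both members. Does the group on C8 make itself felt as charge at the two ends of the new bond? The two members are about the same in the charge on C5 and the charge on C4, all at the transition state.

Where does the step end, with the ring closed? The reaction energy in electronic energy between the reactant and the product, each at its lowest located minimum at ωB97M-V/def2-TZVP//B3LYP-D3(BJ)/def2-SVP in the gas phase for the dimethoxymethyl member, -49.6 kcal/mol, and that for the 3,5-difluorophenyl member, -50.3 kcal/mol, are about the same.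

Set beside the first pair of barriers, the barrier in electronic energy above the reactant at its lowest located minimum at B3LYP-D3(BJ)/def2-SVP in the gas phase for the 3,5-difluorophenyl member, 11.2 kcal/mol, is higher than that for the dimethoxymethyl member, 7.5 kcal/mol.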